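Start with the groups on the reacting atoms, as drawn: `COC(=O)[N-:3][N+:5](C)=[CH2:8].C/[CH:4]=[CH:6]/C>>COC(=O)[N:3]1[N:5](C)[CH2:8][C@@H:4](C)[C@@H:6]1C`.

The step drawn here, read from left to right, is a 1,3-dipolar cycloaddition of an azomethine imine to an alkene.

One molecule is a three-atom chain, N3, N5, C8. N3 carries the formal negative charge and a methoxycarbonyl group, with the carbonyl carbon bonded straight to N3. N5 carries the formal positive charge and one methyl group, and it is double-bonded to C8. C8 is a methylene end, with two hydrogens and no carbon substituent. The other molecule is an open-chain alkene, drawn trans: C4 and C6 are its two alkene carbons, and each holds one hydrogen and one methyl group. Two bonds form: C8-C4, between the methylene end and one alkene carbon, and N3-C6, between the acylated nitrogen and the other alkene carbon. C8-N5 drops to a single bond, and C4-C6 drops to a single bond. Neither nitrogen bears a formal charge in the product, a five-membered ring of two nitrogens and three carbons. C4 and C6 are drawn there as stereocentres with defined configuration.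

One level serves throughout, B3LYP-D3(BJ)/def2-SVP, and the energies are electronic; the structures are the gas-phase ones throughout, and a solvent model is laid on them in single-point calculations; as its zero a barrier has the separated molecules. This step's barrier stands at 2.7 kcal/mol in the gas phase and at 4.5 kcal/mol in a conductor-like polarizable continuum model of toluene, a shift of +1.8 kcal/mol with the change of medium. Among the steps counted for the class, 222 in all, the shifts centre on a median of +1.6 kcal/mol, with eight of ten inside +0.8 kcal/mol to +2.6 kcal/mol; this step, itself counted, lies within that span. When a further step of the class is taken up, the barrier in the conductor-like model of toluene is estimated as the one in the gas phase plus 1.6 kcal/mol; the margin on that is 1.0 kcal/mol, the farthest that the span runs from its median; the margin speaks of the shift alone and leaves open whether the continuum model is right; more than half of the median shift is margin here (1.0 kcal/mol of 1.6 kcal/mol): the direction carries to a further step, the size much less so. Taking this step as the case, 2.7 kcal/mol plus 1.6 kcal/mol is 4.3 kcal/mol, and the calculation in the conductor-like model of toluene has 4.5 kcal/mol, a distance of 0.2 kcal/mol, inside the margin; the barrier in the gas phase, left as it is, lies 1.8 kcal/mol from the value computed in the conductor-like model of toluene.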